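Four bonds have to change in `COc1ccc([C:3]2=[CH:7][C:2](=O)[C@@H:1]2OC)cc1>>COc1ccc(/[C:3]([CH:7]=[C:2]=O)=[CH:1]\OC)cc1`: C2-C1, C2-C7, C3-C1 and C7-C3. One of them is broken, and no bond is made between atoms that were unbonded. The reactant `COc1ccc([C:3]2=[CH:7][C:2](=O)[C@@H:1]2OC)cc1` is a cyclobutenone, a four-membered carbon ring in which C3 and C7 carry the double bond, C2 is the carbonyl carbon and C1 is the saturated carbon. C1 bears a hydrogen and a methoxy group, C3 bears a para-methoxyphenyl group, and C7 bears a hydrogen. Read around the ring, the atoms run C3, C7, C2, C1, so C2-C1 stands opposite C7-C3. C2-C1 breaks, and the ring opens. That leaves C2 joined to its oxygen and to C7, and C1 joined to C3, its hydrogen and its oxygen. Each of these two carbons now lacks a bond, and the drawn product makes this good from the electrons of the old double bond: C7-C3 drops to a single bond, while C2-C7 and C3-C1 each rise to a double bond. The electron pair of C2-C1 and the pair of the old double bond end up in these two new double bonds. The product `CO/[CH:1]=[C:3](/[CH:7]=[C:2]=O)c1ccc(OC)cc1` has no ring left but the benzene ring of the aryl group. C2 carries two double bonds, one to oxygen and one to C7: the chain ends in a ketene. C1 is a stereocentre in the reactant; in the product it is a doubly bonded carbon, with its methoxy group cis to the aryl group on C3. The aryl ring and both methoxy groups pass through the step as drawn. How high is the saddle point between these two structures?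

Each number in a solvent rests on single points at the gas-phase geometries, in electronic energy at B3LYP-D3(BJ)/def2-SVP, and is set against the gas phase; the barrier is counted from the minimum at the reactant end of the path; up to 0.5 kcal/mol counts as about the same. For this ring opening the calculation finds a barrier of 22.3 kcal/mol in the gas phase. In acetonitrile the conductor-like model raises the barrier by 1.2 kcal/mol and SMD raises it by 1.4 kcal/mol. In toluene the conductor-like model raises the barrier by 0.6 kcal/mol and SMD raises it by 1.0 kcal/mol. Acetonitrile leaves the barrier 0.6 kcal/mol above where toluene leaves it, both in the conductor-like model. The charges are IAO charges. The labelled atoms are C1, C2, C3 and C7, the four carbons of the ring of the reactant as drawn: C2-C1 breaks, C2-C7 and C3-C1 rise to double bonds, and C7-C3 drops to a single bond. At the transition state the labelled atoms bear about as much charge, signs aside, as at the reactant end of the path. Of every 100 steps computed alike whose labelled atoms bear about as much charge, signs aside, at the transition state, acetonitrile in the conductor-like model lowers the barrier in 46, leaves it about the same in 36 and raises it in 18: this step is one of the 18 with the higher barrier; in SMD acetonitrile raises this step's barrier.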